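`CC[C:1](=[O:8])/[C:6](COC)=[C:4](/C)[O:7][SiH3:3]`

A: Start with the left side as drawn. C4 carries a methyl group and O7, and O7 carries the silyl group. C1 carries an ethyl group and the carbonyl oxygen O8. C6 stands between them and bears the methoxymethyl group.

B: Write the whole step down.

A: As drawn, it is `CC[C:1](=[O:8])/[C:6](COC)=[C:4](/C)[O:7][SiH3:3]>>CC/[C:1]([O:8][SiH3:3])=[C:6](\COC)[C:4](C)=[O:7]`.

B: Which bonds change?

A: O8-Si3 forms and O7-Si3 breaks in the same step. C1-C6 and C4-O7 each rise to a double bond, while O8-C1 and C6-C4 each drop to a single bond.

A: As drawn, from left to right, this step is a 1,5-shift of a silyl group between the two oxygens of a silyl enol ether of a 1,3-dicarbonyl compound.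

B: What would one expect from the structures alone?

A: The forecaster pictured O8 reaching the silicon in a cyclic transition state. Silicon would be briefly bonded to both oxygens there. The forecaster reasoned that silicon would expand its coordination readily, and that this would stabilise the cyclic transition state.

B: Where would the cost lie?

A: It should lie in bending the conjugated framework and in partly breaking the strong silicon-oxygen bond before the new one is made.

B: And the two ends of the step?

A: The forecaster judged the two sides to be near-twins with a silyl enol ether and a ketone on each. The ethyl-bearing enol carbon should give a slightly better stabilised double bond, so the product should lie below the reactant.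

B: How high is the barrier, then?

A: What follows is electronic energy at ωB97M-V/def2-TZVP on geometries from B3LYP-D3(BJ)/def2-SVP in the gas phase wherever nothing else is named, with each barrier counted from the reactant at its lowest located minimum. The calculation finds a 3.0 kcal/mol barrier in electronic energy above the reactant at its lowest located minimum at ωB97M-V/def2-TZVP//B3LYP-D3(BJ)/def2-SVP in the gas phase. On the height of that barrier, the blind forecast of 17.0 kcal/mol for the barrier in electronic energy above the reactant at its lowest located minimum at ωB97M-V/def2-TZVP//B3LYP-D3(BJ)/def2-SVP in the gas phase lies 14.0 kcal/mol over the calculated value.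

B: With zero-point energy included?

A: That makes a 3.0 kcal/mol barrier in electronic energy with zero-point energy above the reactant at its lowest located minimum at ωB97M-V/def2-TZVP//B3LYP-D3(BJ)/def2-SVP in the gas phase. Next comes a 2.5 kcal/mol barrier in enthalpy above the reactant at its lowest located minimum at ωB97M-V/def2-TZVP//B3LYP-D3(BJ)/def2-SVP in the gas phase.

B: What comes after those?

A: The free energy of activation is the difference in free energy between the saddle point and the reactant, the quantity that enters a rate constant. With harmonic modes the calculation has a 3.8 kcal/mol barrier in free energy (harmonic, 1 atm) above the reactant at its lowest located minimum at ωB97M-V/def2-TZVP//B3LYP-D3(BJ)/def2-SVP in the gas phase. Grimme's treatment of the low modes, with the standard state moved, brings a 3.6 kcal/mol barrier in free energy (low modes after Grimme, 1 M) above the reactant at its lowest located minimum at ωB97M-V/def2-TZVP//B3LYP-D3(BJ)/def2-SVP in the gas phase.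

B: And other functionals on the same geometries?

A: With the saddle point and the minima on both sides kept as optimised at B3LYP-D3(BJ)/def2-SVP, the barrier in electronic energy above the reactant at its lowest located minimum in the gas phase comes to 3.2 kcal/mol at B3LYP-D3(BJ)/def2-SVP, 2.8 kcal/mol at M06-2X/6-31G(d), 2.4 kcal/mol at PBE0-D3(BJ)/def2-TZVP and 3.0 kcal/mol at ωB97M-V/def2-TZVP.

B: Solvent last.

A: Going from the gas phase to a conductor-like polarizable continuum model of acetonitrile at B3LYP-D3(BJ)/def2-SVP, in electronic energy, lowers the barrier, counted from the reactant at its lowest located minimum, by 1.3 kcal/mol. Going from the gas phase to a conductor-like polarizable continuum model of toluene at B3LYP-D3(BJ)/def2-SVP, in electronic energy, moves the barrier, counted from the reactant at its lowest located minimum, by 0.7 kcal/mol, which counts as about the same.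

B: Where does the step lead?

A: The path has a reaction energy in electronic energy between the minima at the two ends of the path at ωB97M-V/def2-TZVP//B3LYP-D3(BJ)/def2-SVP in the gas phase that comes to -0.5 kcal/mol. The calculation also holds a reaction energy in electronic energy between the separate, relaxed molecules of the two sides at ωB97M-V/def2-TZVP//B3LYP-D3(BJ)/def2-SVP in the gas phase that comes to -0.7 kcal/mol. The blind forecast of -1.0 kcal/mol for the reaction energy in electronic energy between the separate, relaxed molecules of the two sides at ωB97M-V/def2-TZVP//B3LYP-D3(BJ)/def2-SVP in the gas phase lies 0.3 kcal/mol under the calculated value and counts as a hit.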